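Question: for the loss of molecular hydrogen from `O=C[C@@H:4]1[NH:3][CH2:9][C@@H]1O`, how high is the barrier at each of the levels applied to the same set of optimised structures?

Answer. At the saddle point the reacting atoms form a ring of five atoms: H4, C4, N3, C9 and H9. To see where these atoms come from, read the labelled reactant, `O=C[C@H:4]1[C@@H](O)[CH2:9][NH:3]1`. C4 is the ring carbon that carries the aldehyde group and the hydrogen H4. N3 is the ring nitrogen, bonded to C4 on one side and to C9 on the other. C9 is the methylene carbon of the four-membered ring, and H9 is one of its hydrogens. H4 and H9 thus sit on the two carbons that flank the nitrogen.

Three bonds change as drawn. C4-H4 breaks, C9-H9 breaks, and H9-H4 forms, which releases `[H][H]`. What remains is `[O-]C=[C:4]1[NH:3][CH+:9][C@@H]1O`, drawn with a negative formal charge on the former aldehyde oxygen, which is now singly bonded, a double bond from the former aldehyde carbon to C4, and a positive formal charge on C9. The four-membered ring itself stays closed, and the hydroxyl group on the remaining ring carbon takes no part in the bond changes.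

Two carbon-hydrogen bonds are given up for one bond between two hydrogens, and a neutral molecule turns into a species drawn with separated charges. How high does the saddle point stand above the reactant, and where does the product end of the path lie? For the energies a convention is needed: the level is B3LYP-D3(BJ)/def2-SVP in the gas phase and the energies are given in electronic energy, unless something else is named; a barrier is counted from the minimum at the reactant end of the path. The saddle point and the minima on both sides of it were optimised at that level, and every other level named below is a single point on those structures.

For the climb at the geometry's own level the calculation gives a barrier of 70.3 kcal/mol in electronic energy above the minimum at the reactant end of the path at B3LYP-D3(BJ)/def2-SVP in the gas phase. For the product end it gives a reaction energy in electronic energy between the minima at the two ends of the path at B3LYP-D3(BJ)/def2-SVP in the gas phase that comes to 54.9 kcal/mol.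

How does the number move when the level is changed? Take the levels one by one, starting with the one that keeps the same basis set. Here the calculation gives a barrier of 71.3 kcal/mol in electronic energy above the minimum at the reactant end of the path at B3LYP/def2-SVP//B3LYP-D3(BJ)/def2-SVP in the gas phase, and beside it stands a reaction energy in electronic energy between the minima at the two ends of the path at B3LYP/def2-SVP//B3LYP-D3(BJ)/def2-SVP in the gas phase that comes to 54.2 kcal/mol.

Next come the two levels with the other basis set. The calculation gives a barrier of 77.7 kcal/mol in electronic energy above the minimum at the reactant end of the path at M06-2X/def2-TZVP//B3LYP-D3(BJ)/def2-SVP in the gas phase. Set against the geometry's own level, going from B3LYP-D3(BJ)/def2-SVP to M06-2X/def2-TZVP//B3LYP-D3(BJ)/def2-SVP, in electronic energy in the gas phase, raises the barrier, counted from the minimum at the reactant end of the path, by 7.4 kcal/mol. For the product end the calculation gives a reaction energy in electronic energy between the minima at the two ends of the path at M06-2X/def2-TZVP//B3LYP-D3(BJ)/def2-SVP in the gas phase that comes to 59.1 kcal/mol.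

For the remaining level the calculation gives a barrier of 77.3 kcal/mol in electronic energy above the minimum at the reactant end of the path at ωB97M-V/def2-TZVP//B3LYP-D3(BJ)/def2-SVP in the gas phase, and beside it a reaction energy in electronic energy between the minima at the two ends of the path at ωB97M-V/def2-TZVP//B3LYP-D3(BJ)/def2-SVP in the gas phase that comes to 61.6 kcal/mol. As for the shift, going from B3LYP-D3(BJ)/def2-SVP to ωB97M-V/def2-TZVP//B3LYP-D3(BJ)/def2-SVP, in electronic energy in the gas phase, raises the barrier, counted from the minimum at the reactant end of the path, by 7.0 kcal/mol.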